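In `C=CC[N+:8](=[CH2:5])[O-:1].C[C:2]#[CH:4]>>C=CC[N:8]1[CH2:5][C:2](C)=[CH:4][O:1]1`, an allyl group sits on N8, the nitrogen of the nitrone `C=CC[N+:8](=[CH2:5])[O-:1]`, and a methyl group sits on C2, the internal carbon of the alkyne `[CH:4]#[C:2]C`. The step drawn here, read from left to right, is a 1,3-dipolar cycloaddition of a nitrone to an alkyne. The nitrone supplies three reacting atoms in a row: C5, N8 and O1. N8 carries the formal positive charge and has three neighbours: C5 through a double bond, O1 through a single bond, and the methylene carbon of the allyl group through a single bond. O1 carries the formal negative charge and is bonded to N8 alone. C5 is a methylene end, with two hydrogens as its sole substituents. The carbon-carbon double bond of the allyl group lies one methylene carbon away from N8 and stands unchanged in the product. The alkyne supplies two reacting atoms, C2 and C4, joined by a triple bond. C4 is the terminal carbon and bears one hydrogen. Two bonds form: C5-C2 and O1-C4. The methylene end of the nitrone thus joins the methyl-bearing carbon of the alkyne, and the oxygen joins the hydrogen-bearing carbon. C5-N8 drops to a single bond. C2-C4, a triple bond as drawn in the alkyne, is a double bond in the product `C=CC[N:8]1[CH2:5][C:2](C)=[CH:4][O:1]1`. That product is neutral at every atom and holds a new five-membered ring, closed through the two new bonds. In it, C5 is a ring methylene, C2 bears the methyl group, C4 bears its hydrogen, O1 links N8 and C4, and N8 bears the allyl group. Counted from the separated molecules: electronic energies, gas phase, geometries from B3LYP-D3(BJ)/def2-SVP throughout. From B3LYP/def2-SVP to B3LYP-D3(BJ)/def2-SVP this step's barrier goes from 16.4 kcal/mol to 10.3 kcal/mol: by -6.1 kcal/mol. That move has a median of -7.7 kcal/mol in its class (194 steps computed alike) and runs from -9.1 kcal/mol to -6.1 kcal/mol in eight of ten: this step lies at the upper edge of that span. For a next step of this class computed alike: add the class's median to the barrier at B3LYP/def2-SVP and allow for 1.6 kcal/mol: in eight of ten or more of these steps the sum lay that near the barrier at B3LYP-D3(BJ)/def2-SVP. This step's own sum, 8.7 kcal/mol, misses its barrier at B3LYP-D3(BJ)/def2-SVP by 1.6 kcal/mol: within the allowance; taken as it is, the barrier at B3LYP/def2-SVP misses that at B3LYP-D3(BJ)/def2-SVP by 6.1 kcal/mol; this step is one of the 194 steps counted.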